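The bonds, then, on this drawing: `COC(=O)C[N:5]=[N+:8]=[N-:1].CC(=O)O[CH:2]=[CH2:4]>>COC(=O)C[N:5]1[N:8]=[N:1][CH2:4][C@@H:2]1OC(C)=O`. Two bonds form, N5-C2 and N1-C4. N5 is the azide nitrogen that carries the methylene of the ester arm, and C2 is the alkene carbon that carries the acetate oxygen. N1 is the far end of the azide chain, and C4 is the methylene end of the alkene. C2-C4 drops to a single bond, and N5-N8 drops to a single bond. Nothing is drawn as breaking outright. The step drawn here, read from left to right, is a 1,3-dipolar cycloaddition of an azide to an alkene. At the saddle point the reacting atoms form a ring of five atoms.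

We optimise that saddle point and the minima on both sides at B3LYP-D3(BJ)/def2-SVP, and every other level we take up is a single point on those geometries. How high is the barrier? What is the reaction energy? And how far do those numbers differ from level to level, with the structures kept as they are?

The setting, unless another is named: electronic energy, B3LYP-D3(BJ)/def2-SVP, the gas phase, with a barrier measured from the separated molecules. We begin the column on the board with a 7.9 kcal/mol barrier in electronic energy above the separated molecules at B3LYP-D3(BJ)/def2-SVP in the gas phase. Beside it we write a reaction energy that comes to -35.6 kcal/mol in electronic energy between the separate, relaxed molecules of the two sides at B3LYP-D3(BJ)/def2-SVP in the gas phase.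

Now we turn to B3LYP/6-31G(d). Here the calculation has a 15.4 kcal/mol barrier in electronic energy above the separated molecules at B3LYP/6-31G(d)//B3LYP-D3(BJ)/def2-SVP in the gas phase. Its partner entry is a reaction energy that comes to -29.1 kcal/mol in electronic energy between the separate, relaxed molecules of the two sides at B3LYP/6-31G(d)//B3LYP-D3(BJ)/def2-SVP in the gas phase. From B3LYP-D3(BJ)/def2-SVP to B3LYP/6-31G(d)//B3LYP-D3(BJ)/def2-SVP the barrier, counted from the separated molecules, rises by 7.5 kcal/mol; both barriers are in electronic energy in the gas phase.

The next functional comes in with the same basis set, as M06-2X/6-31G(d). We note an 11.4 kcal/mol barrier in electronic energy above the separated molecules at M06-2X/6-31G(d)//B3LYP-D3(BJ)/def2-SVP in the gas phase. Under it goes a reaction energy that comes to -42.9 kcal/mol in electronic energy between the separate, relaxed molecules of the two sides at M06-2X/6-31G(d)//B3LYP-D3(BJ)/def2-SVP in the gas phase. From B3LYP-D3(BJ)/def2-SVP to M06-2X/6-31G(d)//B3LYP-D3(BJ)/def2-SVP the barrier, counted from the separated molecules, rises by 3.5 kcal/mol; both barriers are in electronic energy in the gas phase.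

We keep that functional and change the basis set, which brings us to M06-2X/6-311+G(d,p). We write down a 13.7 kcal/mol barrier in electronic energy above the separated molecules at M06-2X/6-311+G(d,p)//B3LYP-D3(BJ)/def2-SVP in the gas phase. With it stands a reaction energy that comes to -38.9 kcal/mol in electronic energy between the separate, relaxed molecules of the two sides at M06-2X/6-311+G(d,p)//B3LYP-D3(BJ)/def2-SVP in the gas phase. From B3LYP-D3(BJ)/def2-SVP to M06-2X/6-311+G(d,p)//B3LYP-D3(BJ)/def2-SVP the barrier, counted from the separated molecules, rises by 5.8 kcal/mol; both barriers are in electronic energy in the gas phase.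

Keeping that basis set, we move to ωB97X-D/6-311+G(d,p). On those geometries we have a 14.5 kcal/mol barrier in electronic energy above the separated molecules at ωB97X-D/6-311+G(d,p)//B3LYP-D3(BJ)/def2-SVP in the gas phase. Alongside we enter a reaction energy that comes to -38.3 kcal/mol in electronic energy between the separate, relaxed molecules of the two sides at ωB97X-D/6-311+G(d,p)//B3LYP-D3(BJ)/def2-SVP in the gas phase. From B3LYP-D3(BJ)/def2-SVP to ωB97X-D/6-311+G(d,p)//B3LYP-D3(BJ)/def2-SVP the barrier, counted from the separated molecules, rises by 6.6 kcal/mol; both barriers are in electronic energy in the gas phase.

To close the column we write a 17.7 kcal/mol barrier in electronic energy above the separated molecules at ωB97X-D/def2-TZVP//B3LYP-D3(BJ)/def2-SVP in the gas phase. Its companion is a reaction energy that comes to -34.6 kcal/mol in electronic energy between the separate, relaxed molecules of the two sides at ωB97X-D/def2-TZVP//B3LYP-D3(BJ)/def2-SVP in the gas phase. From B3LYP-D3(BJ)/def2-SVP to ωB97X-D/def2-TZVP//B3LYP-D3(BJ)/def2-SVP the barrier, counted from the separated molecules, rises by 9.8 kcal/mol; both barriers are in electronic energy in the gas phase.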